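`CC(C)[C@@H]1[C@@H]([N+](=O)[O-])[C@H:2]2[C:7](=O)[O:8][C@@H:6]1[CH:4]=[CH:9]2`

The bonds to make and break here lie around C2-C7 and C6-O8: `CC(C)[C@@H]1[C@@H]([N+](=O)[O-])[C@H:2]2[C:7](=O)[O:8][C@@H:6]1[CH:4]=[CH:9]2>>O=[C:7]=[O:8].CC(C)[C@@H]1[C@@H]([N+](=O)[O-])[CH:2]=[CH:9][CH:4]=[CH:6]1`. As drawn, from left to right, this step is a retro-Diels-Alder loss of carbon dioxide from the bicyclic adduct of a 2-pyrone and an alkene. The starting material is a bicyclic ester with two bridgehead carbons, C2 and C6, each carrying one hydrogen. Three bridges of two atoms join them: C7 and O8 of the ester, the alkene carbons C9 and C4, and a saturated pair of carbons. C7 is the carbonyl carbon of the ester and is joined to C2, while O8 is the ring oxygen and is joined to C6. In the alkene bridge, C9 is joined to C2 and C4 to C6. In the saturated bridge, the carbon next to C2 bears a nitro group and the carbon next to C6 bears an isopropyl group. C2-C7 breaks at one end of the ester bridge and C6-O8 breaks at the other, so C7 and O8 leave as carbon dioxide, with the carbonyl oxygen of the ester as its second oxygen. O8-C7 rises to a double bond in that small molecule. The ring left behind has six carbons: C2, C9, C4, C6 and the two that carry the nitro and isopropyl groups. In it, C2-C9 rises to a double bond and C4-C6 rises to a double bond, while C9-C4, the alkene of the starting material, drops to a single bond, and the ring is now a cyclohexadiene. One level serves throughout, B3LYP-D3(BJ)/def2-SVP, and the energies are electronic; the geometries are those optimised in the gas phase, and a solvent model enters by single-point energies on them; every barrier is taken from the reactant at its lowest located minimum. This step's barrier is 30.6 kcal/mol in a conductor-like polarizable continuum model of acetonitrile and 30.7 kcal/mol in the SMD (solvation model based on density) continuum model of acetonitrile, and the shift is +0.1 kcal/mol. Taking the 400 counted steps of the class together, eight of ten shifts lie from +0.1 kcal/mol to +0.4 kcal/mol, around a median of +0.3 kcal/mol; this step, itself counted, lies at the lower edge of that span. If a further step of this class is in question, add 0.3 kcal/mol to the value in the conductor-like model of acetonitrile, and the result estimates that step's barrier in the SMD model of acetonitrile; the margin on that is 0.2 kcal/mol, the farthest that the span runs from its median; the margin takes up the spread of the shift: how near a continuum model comes to a real solvent is another matter; at 0.2 kcal/mol the margin is over half of the median's 0.3 kcal/mol: the rule says which way the barrier shifts rather than how far. Worked through for this step, 30.6 kcal/mol plus 0.3 kcal/mol equals 30.9 kcal/mol, while the SMD model of acetonitrile gives 30.7 kcal/mol; the gap, 0.2 kcal/mol, lies inside the margin; without the 0.3 kcal/mol of the rule the gap is 0.1 kcal/mol, the smaller of the two: here the 0.3 kcal/mol takes the estimate further off. For steps of this kind the more reliable ωB97M-V/def2-TZVP puts the gas-phase barrier about 7 kcal/mol higher than B3LYP-D3(BJ)/def2-SVP does.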